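Exam question: for the step `COc1cccc(/[CH:2]=[N+:4](/C)[O-:1])c1.FC[C:9]#[CH:3]>>COc1cccc([C@H:2]2[N:4](C)[O:1][C:9](CF)=[CH:3]2)c1`, what barrier does each level of theory give on a single set of optimised structures, and how far do those numbers differ from the value at the level that supplied the structures?

As drawn, two bonds form, C2-C3 and O1-C9. The new bond C2-C3 joins the nitrone carbon to the terminal carbon of the alkyne, and the new bond O1-C9 joins the oxygen to the inner alkyne carbon, which bears the fluoromethyl group. No bond is drawn as breaking outright: C2-N4 drops to a single bond, and the triple bond C3-C9 drops to a double bond. As drawn, from left to right, this step is a 1,3-dipolar cycloaddition of a nitrone to an alkyne.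

On the left, N4 carries the formal positive charge and O1 the formal negative one. On the right, both atoms are neutral, and O1, N4, C2, C3 and C9 stand in a five-membered ring. At the saddle point the reacting atoms form a ring of five atoms. That saddle point and the minima on both sides were optimised at B3LYP-D3(BJ)/def2-SVP in the gas phase; every other level here is a single point on those structures. How high is the barrier on them, and how far does its value differ from level to level? What reaction energy does each level give? Unless the sentence names something else, read every energy as electronic energy at B3LYP-D3(BJ)/def2-SVP in the gas phase and every barrier as measured from the separated molecules.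

The shifts come first, beginning with the two levels that share a basis set, B3LYP/6-31G(d) and M06-2X/6-31G(d). In the calculation, set against B3LYP-D3(BJ)/def2-SVP, B3LYP/6-31G(d)//B3LYP-D3(BJ)/def2-SVP raises the barrier, counted from the separated molecules, by 6.8 kcal/mol; both barriers are in electronic energy in the gas phase. For the second of the pair, set against B3LYP-D3(BJ)/def2-SVP, M06-2X/6-31G(d)//B3LYP-D3(BJ)/def2-SVP moves the barrier, counted from the separated molecules, by 1.0 kcal/mol: the two values count as about the same; both barriers are in electronic energy in the gas phase. With the first of the remaining two levels, set against B3LYP-D3(BJ)/def2-SVP, ωB97M-V/def2-TZVP//B3LYP-D3(BJ)/def2-SVP raises the barrier, counted from the separated molecules, by 4.1 kcal/mol; both barriers are in electronic energy in the gas phase. With the second, set against B3LYP-D3(BJ)/def2-SVP, ωB97X-D/6-311+G(d,p)//B3LYP-D3(BJ)/def2-SVP raises the barrier, counted from the separated molecules, by 5.1 kcal/mol; both barriers are in electronic energy in the gas phase.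

Now the barriers themselves, starting from the level that supplied the structures. The optimisation itself yields a barrier that comes to 8.4 kcal/mol above the separated molecules, in electronic energy at B3LYP-D3(BJ)/def2-SVP in the gas phase. The first single point returns a barrier that comes to 15.2 kcal/mol above the separated molecules, in electronic energy at B3LYP/6-31G(d)//B3LYP-D3(BJ)/def2-SVP in the gas phase. The second returns a barrier that comes to 9.4 kcal/mol above the separated molecules, in electronic energy at M06-2X/6-31G(d)//B3LYP-D3(BJ)/def2-SVP in the gas phase. The third returns a barrier that comes to 12.5 kcal/mol above the separated molecules, in electronic energy at ωB97M-V/def2-TZVP//B3LYP-D3(BJ)/def2-SVP in the gas phase. The fourth returns a barrier that comes to 13.5 kcal/mol above the separated molecules, in electronic energy at ωB97X-D/6-311+G(d,p)//B3LYP-D3(BJ)/def2-SVP in the gas phase.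

What of the whole step, from the two starting molecules to the closed ring of `COc1cccc([C@@H]2C=C(CF)ON2C)c1`? The optimised minima yield a -45.1 kcal/mol reaction energy between the separate, relaxed molecules of the two sides, in electronic energy at B3LYP-D3(BJ)/def2-SVP in the gas phase. Taken in the same order, the single points begin with a -40.4 kcal/mol reaction energy between the separate, relaxed molecules of the two sides, in electronic energy at B3LYP/6-31G(d)//B3LYP-D3(BJ)/def2-SVP in the gas phase. Next comes a -52.8 kcal/mol reaction energy between the separate, relaxed molecules of the two sides, in electronic energy at M06-2X/6-31G(d)//B3LYP-D3(BJ)/def2-SVP in the gas phase. The third entry is a -48.2 kcal/mol reaction energy between the separate, relaxed molecules of the two sides, in electronic energy at ωB97M-V/def2-TZVP//B3LYP-D3(BJ)/def2-SVP in the gas phase. The series closes with a -45.8 kcal/mol reaction energy between the separate, relaxed molecules of the two sides, in electronic energy at ωB97X-D/6-311+G(d,p)//B3LYP-D3(BJ)/def2-SVP in the gas phase.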